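I start with what is drawn. The step is `[CH:1]#[N+:5][CH2-:6].CCO[C:9]1=[CH:2]CCC1>>CCO[C@@:9]12CCC[C@@H:2]1[CH2:6][N:5]=[CH:1]2`.

On the left partner, C1 is a terminal carbon with a single hydrogen. It is triple-bonded to N5, and N5 carries the positive charge. C6 is a methylene end bonded to N5, and it carries the negative charge. So C1, N5 and C6 form a chain with a carbon at each end. On the right partner, C9 carries the ethoxy group. C2 is the neighbour of C9, double-bonded to it, and C2 bears one hydrogen. Both C9 and C2 belong to a ring. That ring has five carbons. Its three methylene groups stay as they are, and the ethyl chain of the ethoxy group takes no part in the bond changes.

As drawn, from left to right, this step is a 1,3-dipolar cycloaddition of a nitrile ylide to an alkene.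

Now the bonds. I compare the two sides atom by atom. C1 ends up on C9, so C1-C9 forms. C6 ends up on C2, so C6-C2 forms. Both new bonds run between carbons. Two bonds form and none breaks. C9-C2 drops to a single bond. In the product, C1 is double-bonded to N5. The product has a second ring of five atoms, and the nitrogen stands in it. I commit to this bookkeeping and move on to the path.

I need two conventions now. Charges are IAO charges and bond orders are Wiberg bond orders in the IAO basis. Unless something else is named, an energy here is an electronic energy at B3LYP-D3(BJ)/def2-SVP in the gas phase and a barrier is counted from the complex of the two partners.

I take C1-C9 and C6-C2 on the climb. At 26% of the stretch of the path in which the bonds change, the electronic energy at B3LYP-D3(BJ)/def2-SVP in the gas phase is 19.7 kcal/mol above the complex of the two partners, with C1-C9 at 2.46 Å (bond order 0.20), C6-C2 at 2.41 Å (0.23).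

Where does the transition state lie? 30% of the stretch of the path in which the bonds change lies before the transition state. How far have the forming bonds come there? Early or late is judged here by the bond orders: on average the two forming bonds have come 27% of their way at the transition state (early under 40%, late over 60%), which makes it early; the place on the way, in per cent of the stretch, is a second measure.

How high is the barrier? The calculation gives a barrier of 19.9 kcal/mol at B3LYP-D3(BJ)/def2-SVP in the gas phase, in electronic energy, above the complex of the two partners. Beside it stands a barrier of 21.0 kcal/mol at ωB97M-V/def2-TZVP//B3LYP-D3(BJ)/def2-SVP in the gas phase, in electronic energy, above the complex of the two partners. The path has a single stage.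

I turn to C1-C9 and C6-C2 once more, beyond the saddle point. At 73% of the stretch of the path in which the bonds change, the electronic energy at B3LYP-D3(BJ)/def2-SVP in the gas phase is 13.0 kcal/mol below the complex of the two partners, with C1-C9 at 1.99 Å (bond order 0.73), C6-C2 at 1.89 Å (0.85). From the point at 73% of that stretch the energy has 45.0 kcal/mol yet to fall to the minimum at the product end of the path. The step has a -58.0 kcal/mol reaction energy at B3LYP-D3(BJ)/def2-SVP in the gas phase, in electronic energy, between the minima at the two ends of the path. B3LYP-D3(BJ)/def2-SVP puts this step's reaction energy too high: on the same geometries ωB97M-V/def2-TZVP gives -66.7 kcal/mol.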